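Exam question: in the step `FC(F)(F)c1ccc([C:1]#[N+:5][N-:2][C:4](c2ccccc2)=[O:7])cc1>>FC(F)(F)c1ccc(-[c:1]2[o:7][c:4](-c3ccccc3)[n:2][n:5]2)cc1`, which bonds change between the labelled atoms, and what barrier does the step carry?

On the left, C1 carries a benzene ring with a trifluoromethyl group para to C1, and C4 carries an unsubstituted phenyl group. The step drawn here, read from left to right, is a ring closure of an N-acyl nitrile imine to a 1,3,4-oxadiazole.

The reactant is one neutral molecule built on an open chain of five atoms: C1, N5, N2, C4, O7. In this chain C1 and N5 share a triple bond, the two nitrogen atoms are joined by a single bond, N2 and C4 share a single bond, and C4 and O7 share a double bond. N5 bears a formal positive charge and N2 a formal negative charge. None of the five chain atoms bears a hydrogen. C1 has two neighbours, N5 and a ring carbon of its aryl group. C4 has three neighbours: N2, O7 and a ring carbon of the phenyl group. O7 has one neighbour, C4, and stands at the end of the chain.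

The two ends of the chain are C1 and O7, so the one new bond to read off is C1-O7, which forms between these ends. At C1, the triple bond C1-N5 drops to a double bond. At C4, C4-O7 drops to a single bond and N2-C4 rises to a double bond. The bond between the two nitrogen atoms stays single as drawn. No pair of atoms bonded on the left stands unbonded on the right. The two sides hold the same atoms, so the product is an isomer of the reactant.

The product `FC(F)(F)c1ccc(-[c:1]2[n:5][n:2][c:4](-c3ccccc3)[o:7]2)cc1` has a new five-membered ring of two carbon atoms, two nitrogen atoms and one oxygen atom, and it carries no formal charges. In it, O7 is bonded to both C1 and C4, C1 now has three neighbours, and the two aryl groups stay on C1 and C4.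

Both barriers count from the reactant at its lowest located minimum, at B3LYP-D3(BJ)/def2-SVP, with geometries and harmonic frequencies of that level, as an ideal gas at 298.15 K and 1 atm; in this class one molecule passes through the saddle point. The Gibbs free energy of activation is the electronic barrier plus the changes in zero-point energy and thermal enthalpy, plus the entropy term, which is minus the temperature times the change in entropy. In electronic energy 6.3 kcal/mol, in free energy 6.9 kcal/mol: this reaction's correction comes to +0.6 kcal/mol. One molecule keeps its translation and nearly all its rotation: the entropy term alone comes to +1.6 kcal/mol. Four in five of 97 counted reactions of the class show a correction from +0.4 kcal/mol to +1.4 kcal/mol, median +0.8 kcal/mol; here it lies inside that range. A margin of 0.6 kcal/mol around the electronic barrier plus 0.8 kcal/mol took in at least four in five of these reactions: keep it for a further reaction. 6.3 kcal/mol plus 0.8 kcal/mol makes 7.1 kcal/mol; computed: 6.9 kcal/mol; the gap, 0.2 kcal/mol, lies inside the margin.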